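We put on the board what the forecaster saw: `CC(=O)[N-:7]/[N+:6](C)=[N:3]/C.C[Se][CH:9]=[CH2:1]>>C[Se][C@@H:9]1[N:7](C(C)=O)[N:6](C)[N:3](C)[CH2:1]1`. The forecaster thought of the frontier orbitals straight away, and it reasoned that the barrier should depend on how well they match and how far the nitrogen chain must bend to reach both carbons. As drawn, from left to right, this step is a 1,3-dipolar cycloaddition of an azimine to an alkene. Partner A is `C/[N:3]=[N+:6](\C)[N-:7]C(C)=O`, which bears N3, N6 and N7, and partner B is `[CH2:1]=[CH:9][Se]C`, which bears C1 and C9.

Let us read the drawing slowly, as anyone at this board can. N7 carries the acetyl group and the formal negative charge. N6 carries a methyl group and the formal positive charge. N3 carries a methyl group as well. On the alkene, C9 carries the methylseleno group, and C1 is the bare methylene end. Two bonds form, N3-C1 and N7-C9, and a five-membered ring closes. N3-N6 and C1-C9, both drawn double, each drops to a single bond in that ring.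

Now we follow the forecaster along the chain. The forecaster reasoned that the acetyl group would pull the negative charge of N7 into the carbonyl. N7 should then be the less nucleophilic end, and N3 should be the more exposed and more electrophilic one. The selenium lone pair should push electron density onto C1, and that should leave C9 ready to take up its bond only late. The forecaster concluded that the strongest early contact should join C1 and N3, and that N3-C1 should be clearly shorter than N7-C9 at the transition state. It expected the selenium group to push N7-C9 further out still. For the height of the pass, the forecaster reasoned that a chain already bent, with its charge spread out, should keep the barrier down, and that a donor on the alkene should do the same. The forecaster pictured both new bonds still long at the transition state and the ring still remote from its final geometry, so it concluded that the transition state should lie early.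

Now we turn to the calculation, and we fix our terms: the level is M06-2X/def2-TZVP//B3LYP-D3(BJ)/def2-SVP in the gas phase and the energies are given in electronic energy, unless something else is named; a barrier is counted from the complex of the two partners. We start with the frontier orbitals. Partner B brings the HOMO of partner B at -5.7 eV at B3LYP-D3(BJ)/def2-SVP, and partner A brings the LUMO of partner A at -1.7 eV at B3LYP-D3(BJ)/def2-SVP. The reverse pairing has the HOMO of partner A at -6.4 eV at B3LYP-D3(BJ)/def2-SVP with the LUMO of partner B at -0.1 eV at B3LYP-D3(BJ)/def2-SVP. Those four levels give us two gaps to compare on the board: a gap of 3.9 eV from the HOMO of partner B to the LUMO of partner A at B3LYP-D3(BJ)/def2-SVP and a gap of 6.3 eV from the HOMO of partner A to the LUMO of partner B at B3LYP-D3(BJ)/def2-SVP.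

Next we write down the energy of the whole step. The ring closure comes with a reaction energy of -38.7 kcal/mol in electronic energy between the minima at the two ends of the path at M06-2X/def2-TZVP//B3LYP-D3(BJ)/def2-SVP in the gas phase. To get there the two molecules have to cross a 16.2 kcal/mol barrier in electronic energy above the complex of the two partners at M06-2X/def2-TZVP//B3LYP-D3(BJ)/def2-SVP in the gas phase. The blind forecast of 14.0 kcal/mol for the barrier in electronic energy above the complex of the two partners at M06-2X/def2-TZVP//B3LYP-D3(BJ)/def2-SVP in the gas phase came out 2.2 kcal/mol too low.

We draw the saddle point next, one new bond at a time. The optimised structure has N3-C1 at 2.09 Å at the transition state. The forecast of 2.05 Å for N3-C1 came out 0.04 Å too short, which counts as a hit. The other new bond is N7-C9 at 2.22 Å. The forecast of 2.35 Å for N7-C9 came out 0.13 Å too long, which counts as a hit. For comparison, the product has N3-C1 at 1.46 Å at the product end of the path and N7-C9 at 1.46 Å.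

Lengths alone leave the electrons out, so we add two more terms: charges are IAO charges and bond orders are Wiberg bond orders in the IAO basis, at B3LYP-D3(BJ)/def2-SVP. At the saddle point the new bonds carry a bond order of 0.41 for N3-C1 at the transition state and a bond order of 0.31 for N7-C9. Around them in the ring we write a bond order of 1.30 for N3-N6, a bond order of 1.50 for C1-C9 and a bond order of 1.22 for N6-N7. Charge passes between the molecules as well: partner B has given up 0.06 e of charge at the transition state, and partner A has taken up 0.06 e of charge at the transition state. Along the path the bonds change in one stage. We can now put a percentage on each new bond: N3-C1 has made 41% of its change in bond order at the transition state, and N7-C9 has made 31% of its change in bond order. The two forming bonds have made 36% of their change in bond order on average. That leaves the place of the saddle point on the path. The blind forecast that the transition state would be early holds: the transition state is early.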